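On seeing `[NH2+]=[C-:9][O:8][CH2:5][CH2:1]C=O`, the forecaster thought of a carbene centred on C9, flanked by an amino group and an alkoxy oxygen. The drawn structures fix the bookkeeping. The chain runs from C9 through O8 and C5 to C1, and C1 carries H1 and the formyl group. H1 leaves C1 and ends on C9. The bond O8-C5 breaks. What remains is `[CH2:5]=[CH:1]C=O` on one side and `N[CH:9]=[O:8]` on the other. The reacting atoms C9, O8, C5, C1 and H1 make up a ring of five atoms at the saddle point.

The forecaster reasoned that the two donor groups next to C9 would leave the carbene reluctant to react. It reasoned that a ring of five reacting atoms would be costlier than a ring of six. Against this, the forecaster argued that the formyl group on C1 should make H1 acidic, and that the new double bond of the alkene product would gain from conjugation with the aldehyde. The forecaster concluded that the barrier should stand below that of an unactivated alkyl chain, yet it expected the reluctant carbene and the five-membered ring to keep that barrier up. For the geometry, the forecaster pictured the hydrogen moving across as something like a proton. The forecaster assumed that C5, a plain primary carbon, would have no support for positive character, so it expected the cleavage of the carbon-oxygen bond to trail the hydrogen transfer. A hydrogen about midway between its two carbons and a carbon-oxygen bond only partly broken should, in the forecaster's view, put the saddle point near the middle of the path.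

The geometry comes before the energy. In the optimised structures the bond that gives up the hydrogen appears as H1-C1 measuring 1.11 Å at the reactant end of the path and as H1-C1 measuring 1.39 Å at the transition state. The forecast of 1.38 Å for H1-C1 came out 0.01 Å too short, which counts as a hit. The receiving side of the transfer can be set next to it: C9-H1 at the transition state, 1.44 Å, is longer than H1-C1, 1.39 Å. The heavy-atom bond is the next to ask about. The calculation finds O8-C5 measuring 1.43 Å at the reactant end of the path and O8-C5 measuring 1.63 Å at the transition state. For this distance, the forecast of 1.95 Å for O8-C5 came out 0.32 Å too long.

Lengths alone do not tell how far each bond has come, and bond orders are the tool for that question; by bond order is meant the Wiberg bond order in the IAO basis, by charge the IAO charge, at B3LYP-D3(BJ)/def2-SVP. For the hydrogen transfer, H1-C1 has made 53% of its change in bond order at the transition state, and C9-H1 has made 50% of its change in bond order. For the bond between oxygen and carbon, O8-C5 has made 26% of its change in bond order. The two bonds in the reacting ring that only change their order appear as C9-O8 with a bond order of 1.42 and C1-C5 with a bond order of 1.15; outside that ring, the bond between nitrogen and C9, drawn double in the reactant, drops to a single bond in the product. Over the whole set, the three forming and breaking bonds have made 43% of their change in bond order on average, and the same analysis yields a synchronicity of 0.80 at the transition state. As to where the saddle point lies on the path, the blind forecast that the transition state would be central holds: the saddle point is central.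

The charges of the atoms that exchange the hydrogen can be followed in pairs. The carbene carbon goes from C9 with a charge of -0.05 e at the reactant end of the path to C9 with a charge of 0.15 e at the transition state. The carbon that gives up the hydrogen goes from C1 with a charge of -0.30 e at the reactant end of the path to C1 with a charge of -0.39 e at the transition state. The hydrogen itself is found as H1 with a charge of 0.15 e at the reactant end of the path and H1 with a charge of 0.17 e at the transition state.

The energies remain, and a convention is needed for them: what follows is electronic energy at M06-2X/def2-TZVP on geometries from B3LYP-D3(BJ)/def2-SVP in the gas phase wherever nothing else is named, with each barrier counted from the minimum at the reactant end of the path. The fragmentation into the two products has a reaction energy in electronic energy between the minima at the two ends of the path at M06-2X/def2-TZVP//B3LYP-D3(BJ)/def2-SVP in the gas phase that comes to -24.4 kcal/mol. The climb to the five-membered saddle point comes out as a 22.1 kcal/mol barrier in electronic energy above the minimum at the reactant end of the path at M06-2X/def2-TZVP//B3LYP-D3(BJ)/def2-SVP in the gas phase. On this quantity, the blind forecast of 31.0 kcal/mol for the barrier in electronic energy above the minimum at the reactant end of the path at M06-2X/def2-TZVP//B3LYP-D3(BJ)/def2-SVP in the gas phase came out 8.9 kcal/mol too high.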